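Question: for the rearrangement of `C[C:1]1=[C:6]([N:8]=[C:5]=O)[CH:7]=[CH:9]1` to `C[C:1]1=[CH:9][CH:7]=[C:6]=[N:8][C:5]1=O`, describe how the bonds change along the reaction path, where the transition state lies and what the barrier is.

Answer. One bond has to be made, C5-C1, and one bond has to be broken, C1-C6. In the reactant C1 bears a methyl group and is part of a four-membered carbon ring made of C1, C6, C7 and C9. C6 carries the isocyanate group, attached through N8, and C5 is the carbonyl carbon of that group. When C5-C1 forms and C1-C6 breaks, the atoms N8 and C5 are taken up between C6 and C1. The product is therefore a six-membered ring that runs C1, C9, C7, C6, N8, C5, with the oxygen still on C5 and the methyl group still on C1. The atoms that take part directly are C1, C6, N8 and C5, and at the transition state they form a ring of four atoms. In the drawn structures C5-N8 and C7-C9 drop to single bonds, and C1-C9, C6-C7 and C6-N8 rise to double bonds.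

Three things are open. Do the making and the breaking go side by side, or one after the other? Where on the path does the transition state lie? How high is the barrier?

Two conventions are needed for what comes next. For the bonds, by bond order is meant the Wiberg bond order in the IAO basis, by charge the IAO charge. For the energies, the level is B3LYP-D3(BJ)/def2-SVP in the gas phase and the energies are given in electronic energy, unless something else is named; a barrier is counted from the minimum at the reactant end of the path.

The path is followed from the reactant end. The thing to look at near the start of the stretch is the distance between the isocyanate carbon and the methyl-bearing ring carbon, set beside the ring bond that has to open: at 4% of the stretch of the path in which the bonds change the electronic energy at B3LYP-D3(BJ)/def2-SVP in the gas phase is 35.4 kcal/mol above the minimum at the reactant end of the path, with C5-C1 at 2.46 Å (bond order 0.05), C1-C6 at 1.81 Å (0.81).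

Does the path pause anywhere between the two ends? According to the calculation, the path runs in one stage. As for the place of the saddle point, the transition state lies at 43% of the stretch of the path in which the bonds change.

The same two contacts are then looked at again on the product side of the saddle point, where at 76% of the stretch of the path in which the bonds change the electronic energy at B3LYP-D3(BJ)/def2-SVP in the gas phase is 31.2 kcal/mol above the minimum at the reactant end of the path, with C5-C1 at 1.89 Å (bond order 0.80), C1-C6 at 2.28 Å (0.06).

Which of the two bonds changes ahead of the other? The computed bond orders settle it: along the path C5-C1 lags behind C1-C6. In detail, C1-C6 is half changed at 36% of the stretch of the path in which the bonds change, and C5-C1 is half changed at 59% of that stretch.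

What remains is the height of the climb. The top of the path corresponds to a 54.1 kcal/mol barrier in electronic energy above the minimum at the reactant end of the path at B3LYP-D3(BJ)/def2-SVP in the gas phase. A single-point energy on the same geometries yields a 51.1 kcal/mol barrier in electronic energy above the minimum at the reactant end of the path at ωB97M-V/def2-TZVP//B3LYP-D3(BJ)/def2-SVP in the gas phase.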